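Which bonds have to be made and broken in `C=[C:6](/[CH:3]=[C:9](\N)NC)[CH2:7][NH2:1]>>[NH:1]=[CH2:7].C=[C:6]=[CH:3][CH:9](N)NC`, and what barrier does the step have in two kinds of calculation? The bonds that change in this step: a carbon-hydrogen bond forms, a carbon-carbon bond breaks, a hydrogen-nitrogen bond breaks, a carbon-carbon single bond becomes a double bond, a carbon-nitrogen single bond becomes a double bond and a carbon-carbon double bond becomes a single bond; the members of its class, steps that start from one molecule, drawn from two public data sets and recomputed here, share this pattern. The sorting looks at the changing bonds and at which of them share an atom, at nothing beyond in the molecule; the members hold up to 10 non-hydrogen atoms. C9-H1 has to be made, and N1-H1 and C7-C6 have to be broken. The reactant `C=[C:6](/[CH:3]=[C:9](\N)NC)[CH2:7][NH2:1]` is an open-chain diene: C6 carries a terminal methylene group by a double bond, C9-C3 is the other double bond, and C6-C3 is the single bond between them. C6 also carries C7, a methylene carbon that bears the amino nitrogen N1, and N1 holds H1 and one further hydrogen. C9 bears an amino group and a methylamino group, and C3 bears one hydrogen. H1 leaves N1 and ends on C9. At the saddle point the reacting atoms H1, N1, C7, C6, C3 and C9 form a ring of six atoms. C7-N1 rises to a double bond, C6-C3 rises to a double bond, and C9-C3 drops to a single bond. One molecule gives two: the imine `[CH2:7]=[NH:1]`, in which N1 bears one hydrogen and C7 two, and the allene `C=[C:6]=[CH:3][CH:9](N)NC`, in which C6 stands double-bonded to both its neighbours and C9 bears the former H1 beside its two nitrogen groups. Geometries from B3LYP-D3(BJ)/def2-SVP; on them electronic energies in the gas phase, barriers from the minimum at the reactant end of the path. At M06-2X/def2-TZVP this step's barrier is 77.2 kcal/mol, at ωB97M-V/def2-TZVP 77.6 kcal/mol: a move by +0.4 kcal/mol. Over 62 steps of the class, computed alike, that change has a median of +1.4 kcal/mol; its middle eight tenths run from -0.2 kcal/mol to +2.1 kcal/mol: this step lies inside that span. The class's median move, +1.4 kcal/mol, is smaller than the allowance, so it is the allowance that counts; for a next step computed alike expect the barrier at ωB97M-V/def2-TZVP within 1.6 kcal/mol of its barrier at M06-2X/def2-TZVP plus the class's median: in the class itself that held for eight of ten or more of the steps. This step's own barriers, 77.2 kcal/mol at M06-2X/def2-TZVP and 77.6 kcal/mol at ωB97M-V/def2-TZVP, differ by 0.4 kcal/mol; adding the median gives 78.6 kcal/mol and leaves 1.0 kcal/mol: within the allowance; here the barrier at M06-2X/def2-TZVP taken as it is lies nearer than the sum. This step belongs to the 62 steps counted.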